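`CC(=O)[C:3]#[N+:1][O-:8].CC(=O)[C:2](C)=[CH2:7]`

On seeing a linear three-atom unit C3-N1-O8 set beside the double bond C7-C2, the forecaster thought of a ring closure in which both ends of the unit add across the alkene in a single event. The structures as drawn say what has to happen. In the labelled reaction `CC(=O)[C:3]#[N+:1][O-:8].CC(=O)[C:2](C)=[CH2:7]>>CC(=O)[C:3]1=[N:1][O:8][C@:2](C)(C(C)=O)[CH2:7]1`, partner A is `CC(=O)[C:3]#[N+:1][O-:8]`, which bears N1, C3 and O8, and partner B is `[CH2:7]=[C:2](C)C(C)=O`, which bears C2 and C7. C3 carries an acetyl group and is triply bonded to N1, which bears a formal positive charge, and O8 bears the formal negative charge. C7 is an unsubstituted methylene end, whereas C2 carries a methyl group and an acetyl group. C3-C7 forms and O8-C2 forms, and a five-membered ring results in the product `CC(=O)[C:3]1=[N:1][O:8][C@:2](C)(C(C)=O)[CH2:7]1`, in which C2 has four substituents other than hydrogen.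

The forecaster reasoned that two new single bonds are made while no bond is given up altogether, so that much energy should be released. From this it inferred that the transition state would lie early, with both new bonds expected to be long still. The forecaster judged C3 to be the more reactive end of partner A and the methylene end C7 to be the easier place to approach. The oxygen end was thought to be the less reactive one, and it would have to reach the fully substituted C2. The forecaster concluded that O8-C2 should therefore be clearly the longer of the two contacts at the saddle point. On the barrier, the forecaster argued that an acetyl group pulls electron density from each partner, so that neither would act as a strong donor and no polar help should be expected. The quaternary centre arising at C2 was expected to add to the cost. Against this, the forecaster mistakenly assumed that a linear unit such as that of partner A would need only a slight bend on the way to the saddle point, though such units generally have to bend substantially, and it reasoned that additions of this kind should be easy in themselves. A moderate barrier above the complex of the two partners was the guess.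

The optimised saddle point is a ring of five reacting atoms and has a single imaginary frequency of 361i cm-1. On the carbon-carbon side of that ring the calculation finds a C3-C7 distance of 2.18 Å at the transition state, against a C3-C7 distance of 1.51 Å at the product end of the path. The blind forecast of 2.20 Å for C3-C7 at the transition state came out 0.02 Å too long, which counts as a hit. On the oxygen side the geometry has an O8-C2 distance of 2.48 Å, to be set beside an O8-C2 distance of 1.46 Å at the product end of the path. For this second contact, the blind forecast of 2.50 Å for O8-C2 at the transition state came out 0.02 Å too long, which counts as a hit.

The next question is how far the bonding has changed at this geometry, and here bond orders are Wiberg bond orders in the IAO basis and charges are IAO charges, at B3LYP-D3(BJ)/def2-SVP. C3-C7 has covered 31% of the way to its product bond order at the transition state, and O8-C2 has covered 16% of the way to its product bond order. The bonds already present in the two partners appear as C3-N1 with a bond order of 2.05, C7-C2 with a bond order of 1.60 and N1-O8 with a bond order of 1.47. Over both new bonds, the two forming bonds have made 23% of their change in bond order on average. As to the place of the saddle point on the path, the blind forecast that the transition state would be early holds: this is an early transition state.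

There remains the energy. A convention is needed at this point: unless something else is named, an energy here is an electronic energy at ωB97M-V/def2-TZVP on geometries from B3LYP-D3(BJ)/def2-SVP in the gas phase, and a barrier is counted from the complex of the two partners. The cost of reaching the saddle-point shape can be split between the two molecules, and the electronic distortion energy of partner A at B3LYP-D3(BJ)/def2-SVP in the gas phase, 14.9 kcal/mol, is larger than that of partner B, 5.2 kcal/mol. Set against these costs is an electronic interaction energy of -15.1 kcal/mol between the two distorted partners at the transition state at B3LYP-D3(BJ)/def2-SVP in the gas phase. Between its end points the path has a -42.4 kcal/mol reaction energy in electronic energy between the minima at the two ends of the path at ωB97M-V/def2-TZVP//B3LYP-D3(BJ)/def2-SVP in the gas phase. The climb itself comes out as a barrier in electronic energy above the complex of the two partners at ωB97M-V/def2-TZVP//B3LYP-D3(BJ)/def2-SVP in the gas phase that comes to 17.0 kcal/mol. The blind forecast of 14.0 kcal/mol for the barrier in electronic energy above the complex of the two partners at ωB97M-V/def2-TZVP//B3LYP-D3(BJ)/def2-SVP in the gas phase came out 3.0 kcal/mol too low.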